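Two molecules, `Cl[C:2]([CH:3]=[CH2:5])=[CH2:4]` and `N#CCOC(=O)[CH:6]=[CH2:9]`, and four ways to join them. I begin with the atoms. In `[CH2:5]=[CH:3][C:2](=[CH2:4])Cl`, C2 carries the chlorine, C4 is the methylene end beside C2, and C5 is the methylene end beside C3. In `[CH2:9]=[CH:6]C(=O)OCC#N`, C6 carries the ester group and C9 is the methylene end. Two new bonds must form. The fork lies in how the ends pair up.

On the meta paths, C5-C9 forms and C4-C6 forms. That gives `N#CCOC(=O)[C@@H:6]1[CH2:9][CH2:5][CH:3]=[C:2](Cl)[CH2:4]1`. On the para paths, C5-C6 forms and C4-C9 forms. That gives `N#CCOC(=O)[C@@H]1CC=C(Cl)CC1`. Each pairing then splits again by name, endo or exo. I now have four paths: endo meta, endo para, exo meta, exo para. Endo meta and exo meta end at the same drawn product, and endo para and exo para share theirs. Within a pairing the bonds are identical, and only the name differs.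

The rest of the bond work is common to all four. C3-C2 rises to a double bond. C5-C3 drops to a single bond, and so does C2-C4. The former double bond between C6 and C9 drops to a single bond too. In each transition state the reacting atoms form a ring of six atoms, and the ester carbonyl group is s-cis to the reacting C6-C9 double bond. That settles the drawing.

Now my questions. How far has each new bond come at the transition state? How high is each barrier above the common zero? Do the names endo and exo separate the two para paths, or the two meta paths? What do the two pairings show side by side?

I take the bonds now, and I need a yardstick for them. Charges are IAO charges and bond orders are Wiberg bond orders in the IAO basis, at B3LYP-D3(BJ)/def2-SVP.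

I start with the endo meta path. C5-C9 has made 43% of its change in bond order at the transition state of the endo meta path, and C4-C6 has made 27% of its change in bond order.

Now the endo para path. C5-C6 has made 22% of its change in bond order at the transition state of the endo para path, and C4-C9 has made 47% of its change in bond order.

On to the exo meta path. C5-C9 has made 43% of its change in bond order at the transition state of the exo meta path, and C4-C6 has made 27% of its change in bond order.

I finish with the exo para path. C5-C6 has made 24% of its change in bond order at the transition state of the exo para path, and C4-C9 has made 46% of its change in bond order.

Where do these saddle points sit on their paths? The transition state is early in all four paths.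

I have the bonds. Now the heights, and I fix the convention for them. Barriers are counted from the separated molecules; unless something else is named they are given in electronic energy, in the gas phase, at ωB97M-V/def2-TZVP//B3LYP-D3(BJ)/def2-SVP.

I go through the paths in turn. The calculation gives a barrier of 16.2 kcal/mol in electronic energy above the separated molecules at ωB97M-V/def2-TZVP//B3LYP-D3(BJ)/def2-SVP in the gas phase on the endo meta path. Computed next is a barrier of 14.3 kcal/mol in electronic energy above the separated molecules at ωB97M-V/def2-TZVP//B3LYP-D3(BJ)/def2-SVP in the gas phase on the endo para path. Then comes a barrier of 16.0 kcal/mol in electronic energy above the separated molecules at ωB97M-V/def2-TZVP//B3LYP-D3(BJ)/def2-SVP in the gas phase on the exo meta path. That leaves a barrier of 15.1 kcal/mol in electronic energy above the separated molecules at ωB97M-V/def2-TZVP//B3LYP-D3(BJ)/def2-SVP in the gas phase on the exo para path. The series has a range of 1.9 kcal/mol between the lowest and the highest value of the barrier in electronic energy above the separated molecules at ωB97M-V/def2-TZVP//B3LYP-D3(BJ)/def2-SVP in the gas phase in the series.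

I put the two para paths side by side. The barrier in electronic energy above the separated molecules at ωB97M-V/def2-TZVP//B3LYP-D3(BJ)/def2-SVP in the gas phase of the exo para path and that of the endo para path lie 0.8 kcal/mol apart, which counts as about the same. The endo para path and the exo para path lie too close to name a winner.

Now I turn to the meta pairing. Going from the endo para path to the endo meta path raises the barrier in electronic energy above the separated molecules at ωB97M-V/def2-TZVP//B3LYP-D3(BJ)/def2-SVP in the gas phase by 1.9 kcal/mol, from 14.3 kcal/mol to 16.2 kcal/mol. Going from the endo para path to the exo meta path raises the barrier in electronic energy above the separated molecules at ωB97M-V/def2-TZVP//B3LYP-D3(BJ)/def2-SVP in the gas phase by 1.7 kcal/mol, from 14.3 kcal/mol to 16.0 kcal/mol.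

What about the two meta paths against each other? The barrier in electronic energy above the separated molecules at ωB97M-V/def2-TZVP//B3LYP-D3(BJ)/def2-SVP in the gas phase on the endo meta path, 16.2 kcal/mol, and that on the exo meta path, 16.0 kcal/mol, are about the same. And the endo meta path against the exo para path? The barrier in electronic energy above the separated molecules at ωB97M-V/def2-TZVP//B3LYP-D3(BJ)/def2-SVP in the gas phase on the endo meta path, 16.2 kcal/mol, is higher than that on the exo para path, 15.1 kcal/mol.

One question at a time, then. Which of the two new bonds has come further on the para paths? At the transition state of the endo para path, C5-C6 is less advanced than C4-C9, and C4-C9 is further along than C5-C6 at the transition state of the exo para path.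

Next I look at the atom that carries the ester group. What charge does it hold on each path? On the meta paths I find C6 with a charge of -0.19 e at the transition state of the endo meta path and C6 with a charge of -0.20 e at the transition state of the exo meta path. On the para paths I find C6 with a charge of -0.22 e at the transition state of the endo para path and C6 with a charge of -0.22 e at the transition state of the exo para path.

One question remains: where does each path end in energy, once its product has relaxed? In rising order of the reaction energy in electronic energy between the separate, relaxed molecules of the two sides at ωB97M-V/def2-TZVP//B3LYP-D3(BJ)/def2-SVP in the gas phase: the exo para path, -48.4 kcal/mol, and the endo meta path, -47.9 kcal/mol, and the endo para path, -47.9 kcal/mol, and the exo meta path, -47.9 kcal/mol, about the same.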